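Look at the reactant with me, `[H]/[N:9]=[C:1](\C)[CH:2](C)[C:6](C)(N)[OH:8]`, and read what sits where. C6 carries a methyl group, an amino group and the hydroxyl oxygen O8, which holds H8. Next to it stands C2, with a methyl group of its own, and C2 is joined to C1, the carbon of the imine, whose nitrogen is N9. What do the products tell you? You get `C/[C:1]([NH2:9])=[CH:2]/C` and `C[C:6](N)=[O:8]`, so the molecule comes apart into two pieces.

Which bonds have to change for that? C6-C2 breaks, and O8-H8 breaks as well. N9-H8 forms, so the hydrogen passes from oxygen to nitrogen. C6-O8 rises to a double bond, C1-C2 rises to a double bond, and C1-N9 drops to a single bond. Count the atoms involved: H8, O8, C6, C2, C1, N9. At the saddle point these reacting atoms form a ring of six.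

Where do the geometries come from? The saddle point and the minima on both sides of it were optimised at B3LYP-D3(BJ)/def2-SVP; every other level named below is a single point on those structures. You now have questions to put. How high is the barrier at the geometry's own level? What do the other levels give for it, and for the reaction energy? Before any energy, the convention: unless something else is named, an energy here is an electronic energy at B3LYP-D3(BJ)/def2-SVP in the gas phase, and a barrier is counted from the minimum at the reactant end of the path.

Take the barriers first, one level after another: the barrier in electronic energy above the minimum at the reactant end of the path in the gas phase, always with the saddle point and the minima on both sides as optimised at B3LYP-D3(BJ)/def2-SVP, comes to 24.2 kcal/mol at B3LYP-D3(BJ)/def2-SVP, 24.4 kcal/mol at B3LYP/def2-SVP and 28.8 kcal/mol at M06-2X/def2-TZVP.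

And the reaction energies? At the geometry's own level the calculation finds a -7.4 kcal/mol reaction energy in electronic energy between the minima at the two ends of the path at B3LYP-D3(BJ)/def2-SVP in the gas phase. With the dispersion term left out you get a -9.5 kcal/mol reaction energy in electronic energy between the minima at the two ends of the path at B3LYP/def2-SVP//B3LYP-D3(BJ)/def2-SVP in the gas phase. The third level yields a -4.6 kcal/mol reaction energy in electronic energy between the minima at the two ends of the path at M06-2X/def2-TZVP//B3LYP-D3(BJ)/def2-SVP in the gas phase.

Now the shifts of the barrier, in the same order. What does the dispersion term do here? The answer is that at B3LYP-D3(BJ)/def2-SVP, in electronic energy, the D3(BJ) dispersion term moves the barrier, counted from the minimum at the reactant end of the path, by 0.2 kcal/mol, which counts as about the same. And the remaining level? Here, set against B3LYP-D3(BJ)/def2-SVP, M06-2X/def2-TZVP//B3LYP-D3(BJ)/def2-SVP raises the barrier, counted from the minimum at the reactant end of the path, by 4.6 kcal/mol, both in electronic energy in the gas phase.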